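`C[C:5](=O)[O:4]/[C:7](C)=[N:8]/c1ccccc1F>>C[C:5](=O)[N:8](c1ccccc1F)[C:7](C)=[O:4]`

`COC/[N:8]=[C:7](\C)[O:4][C:5](C)=O>>COC[N:8]([C:7](C)=[O:4])[C:5](C)=O`

The pair shown is made of two reactions of a single class: from left to right as drawn, a Mumm rearrangement each time.

One thing separates the two structures: the group on N8, a fluorinated benzene ring in the 2-fluorophenyl member and an open chain in the methoxymethyl member. On the left-hand side of each reaction stands one molecule: an acetyl group, built on C5, is joined through O4 to C7, and C7 carries a methyl group and a double bond to N8. On the right-hand side stands one molecule as well, in which N8 carries two acetyl groups, one built on C5 and one built on C7. The same changes apply to both members. N8-C5 is a new bond on the right-hand side. O4-C5 is lost. C7-O4 rises to a double bond, and C7-N8 drops to a single bond. On both sides the varied group stands directly on N8, an atom whose bonds change. In the 2-fluorophenyl member the fluorine stands further off, on the ring carbon next to the one bonded to N8. In the methoxymethyl member the methoxy oxygen stands on the methylene carbon bonded to N8.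

Structures are not part of the comparison: reactants and products are those optimised at B3LYP-D3(BJ)/def2-SVP for both levels; the reaction energies compared are electronic ones, for the gas phase; for both members the reaction energy is taken between the reactant and the product, each at its lowest located minimum, right-hand side less left-hand side; which member has the lower, that is the more negative, reaction energy is said only for differences above 1.0 kcal/mol.

For the reaction energy at B3LYP-D3(BJ)/def2-SVP the calculation returns -14.5 kcal/mol for the 2-fluorophenyl member and -20.4 kcal/mol for the methoxymethyl member; the two differ by 5.9 kcal/mol, with the methoxymethyl member the lower.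

The 2-fluorophenyl member's reaction energy at B3LYP-D3(BJ)/def2-TZVP amounts to -13.0 kcal/mol, the methoxymethyl member's to -17.9 kcal/mol: the methoxymethyl member is lower in reaction energy by 4.9 kcal/mol.

The difference, the methoxymethyl member's reaction energy less the 2-fluorophenyl member's, is what a formal exchange would cost or give: the methoxymethyl member's reaction forwards together with the 2-fluorophenyl member's backwards.

The step from B3LYP-D3(BJ)/def2-SVP to B3LYP-D3(BJ)/def2-TZVP changes the reaction energy of the 2-fluorophenyl member by +1.5 kcal/mol and that of the methoxymethyl member by +2.5 kcal/mol; the difference reads -5.9 kcal/mol at B3LYP-D3(BJ)/def2-SVP and -4.9 kcal/mol at B3LYP-D3(BJ)/def2-TZVP and so changes by 1.0 kcal/mol.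

From 109 reactions of this class 136 pairs were formed and counted: a reaction energy shifts by 1.8 kcal/mol in the median, a difference by 0.4 kcal/mol (sizes only); eight in ten differences change by 0.9 kcal/mol at most; a lower member is named at B3LYP-D3(BJ)/def2-SVP in 96 pairs; at B3LYP-D3(BJ)/def2-TZVP that member stays lower in 92, gives way in none, and the call is too close in 4; this pair was itself counted.

Looking ahead to the next pair of this class, the difference at B3LYP-D3(BJ)/def2-TZVP can be put equal to the one at B3LYP-D3(BJ)/def2-SVP, a rule that is off by 0.9 kcal/mol or less eight times out of ten; the ranking is kept in 92 of 96 ranked pairs; the 0.4 kcal/mol of a difference compares with 1.8 kcal/mol for a reaction energy on its own: at least double; the accuracy of either level is not what these counts test.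

The rule, applied to this pair, misses by 1.0 kcal/mol, outside the 0.9 kcal/mol allowed; the methoxymethyl member stays the lower member, at B3LYP-D3(BJ)/def2-SVP and at B3LYP-D3(BJ)/def2-TZVP.

How often such an estimate holds was counted on some computed cases of the class; for further cases it may hold less often.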